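Question: what does the step `Clc1ccccc1[C:1]1=[CH:6][CH2:8][C:4](=[O:3])[CH2:2]1>>[O+:3]#[C-:4].Clc1ccccc1[C:1]([CH:6]=[CH2:8])=[CH2:2]` do to the ring, and how high is its barrier?

C1 is a ring carbon that bears the ortho-chlorophenyl group, and it is doubly bonded to C6, which bears one hydrogen. The chlorine stands on the phenyl ring, on the carbon next to the one attached to C1, and no labelled atom carries it. C1 is also joined to the methylene carbon C2, and C6 to the methylene carbon C8. Both methylene carbons are bonded to the carbonyl carbon C4, which holds O3. The ring as drawn is therefore five-membered, running C1, C6, C8, C4, C2, and its double bond lies opposite the carbonyl group: C4 is two bonds from C1 through C2 and two bonds from C6 through C8.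

The right-hand side holds two molecules, `[C-:4]#[O+:3]`, which is carbon monoxide, and the open-chain diene `[CH2:8]=[CH:6][C:1](=[CH2:2])c1ccccc1Cl`. C4 and O3 make up the first of these, so C4 must part from both of its ring neighbours. C8-C4 breaks and C2-C4 breaks: two bonds break, no bond forms, and the ring is gone. The four carbons left behind stay linked as a chain, C2, C1, C6, C8. In that chain C1-C2 rises to a double bond, C8-C6 rises to a double bond, and C6-C1 drops to a single bond. C2 and C8 become the methylene ends of the diene, and C1 and C6 its inner carbons, with the ortho-chlorophenyl group still on C1. No hydrogen moves: C6 keeps its one, and C2 and C8 keep two each. No bond of the chlorophenyl ring changes as drawn.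

No structure was relaxed in a solvent: each number there rests on single points at the gas-phase geometries and is set against the gas phase; energies are electronic, at B3LYP-D3(BJ)/def2-SVP, the barrier counted from the minimum at the reactant end of the path; 0.5 kcal/mol or less counts as about the same. For this loss of carbon monoxide the calculation finds a barrier of 53.4 kcal/mol in the gas phase. With the conductor-like model, acetonitrile raises the barrier by 2.1 kcal/mol; toluene raises it by 1.1 kcal/mol. With SMD, acetonitrile raises the barrier by 3.9 kcal/mol; toluene raises it by 3.2 kcal/mol. The two continuum models part most for toluene: SMD gives a barrier 2.1 kcal/mol higher than the conductor-like model. Charges are IAO charges. The labelled atoms are the five carbons of the ketone ring as drawn, C1, C2, C4, C6 and C8, and the carbonyl oxygen O3: C8-C4 and C2-C4 break, C8-C6 and C1-C2 rise to double bonds, C6-C1 drops to a single bond, and C4-O3 rises to a triple bond. At the transition state the labelled atoms bear 0.42 e less charge, signs aside, than at the reactant end of the path. Take 100 steps computed alike whose labelled atoms bear over 0.10 e less charge, signs aside, at the transition state: acetonitrile in the conductor-like model lowers the barrier in 31 of them, leaves it about the same in 37 and raises it in 32; this step is among the 32 with the higher barrier; in SMD acetonitrile raises this step's barrier.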